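In `C=C/[CH:9]=[N+:3](/C)[O-:4]` the carbon C9 carries a vinyl group and a double bond to N3; N3 bears a methyl group and a formal positive charge, and its neighbour O4 bears a formal negative charge. In `C/[CH:8]=[CH:5]/[N+](=O)[O-]` the double bond joins C8, which carries a methyl group, to C5, which carries the nitro group. The whole step is drawn as `C=C/[CH:9]=[N+:3](/C)[O-:4].C/[CH:8]=[CH:5]/[N+](=O)[O-]>>C=C[C@H:9]1[N:3](C)[O:4][C@H:8](C)[C@H:5]1[N+](=O)[O-]`. The step drawn here, read from left to right, is a 1,3-dipolar cycloaddition of a nitrone to an alkene. The new bonds C9-C5 and O4-C8 link the two molecules at both ends, so a ring of five atoms closes, made up of C9, N3, O4, C8 and C5. C9-N3 and C5-C8 each drop to a single bond, while the vinyl group stays on C9, the nitro group on C5 and the methyl group on C8.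

How high should the climb to this ring be? The forecaster reasoned that the nitro group on C5 would accelerate the addition. How much energy should the closure release? The forecaster reasoned that trading two pi bonds for two sigma bonds would be strongly exothermic. It expected the lost conjugation of the nitrone and the cost of the new ring to temper that gain.

Any number now needs a convention: unless the sentence names something else, read every energy as electronic energy at ωB97M-V/def2-TZVP on geometries from B3LYP-D3(BJ)/def2-SVP in the gas phase and every barrier as measured from the separated molecules. The exo transition state is reached with a barrier of 8.6 kcal/mol above the separated molecules, in electronic energy at ωB97M-V/def2-TZVP//B3LYP-D3(BJ)/def2-SVP in the gas phase. The blind forecast of 13.0 kcal/mol for the barrier in electronic energy above the separated molecules at ωB97M-V/def2-TZVP//B3LYP-D3(BJ)/def2-SVP in the gas phase came out 4.4 kcal/mol too high.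

A second starting point is the complex that the two molecules form on the way in. From this minimum the path shows a barrier of 16.3 kcal/mol above the complex of the two partners, in electronic energy at ωB97M-V/def2-TZVP//B3LYP-D3(BJ)/def2-SVP in the gas phase. Counted from the complex of the two partners the barrier in electronic energy at B3LYP-D3(BJ)/def2-SVP in the gas phase is 10.4 kcal/mol higher than counted from the separated molecules. Keep basis-set superposition in mind: with a double-zeta basis, partners that sit close use each other's basis functions, so the complex and the saddle point both come out a few kcal/mol too low relative to the separated molecules.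

The structures of the path can stay fixed while the method behind the energy changes. Keeping the structures of the saddle point and of the minima on both sides as B3LYP-D3(BJ)/def2-SVP gave them, the barrier in electronic energy above the separated molecules in the gas phase is 4.9 kcal/mol at B3LYP-D3(BJ)/def2-SVP, 14.8 kcal/mol at B3LYP/6-31G(d), 6.1 kcal/mol at M06-2X/6-311+G(d,p), 12.2 kcal/mol at ωB97X-D/def2-TZVP and 8.6 kcal/mol at ωB97M-V/def2-TZVP. Each level can then be set against the one that made the geometries. From B3LYP-D3(BJ)/def2-SVP to B3LYP/6-31G(d)//B3LYP-D3(BJ)/def2-SVP the barrier, counted from the separated molecules, rises by 9.9 kcal/mol; both barriers are in electronic energy in the gas phase. Next, from B3LYP-D3(BJ)/def2-SVP to M06-2X/6-311+G(d,p)//B3LYP-D3(BJ)/def2-SVP the barrier, counted from the separated molecules, rises by 1.2 kcal/mol; both barriers are in electronic energy in the gas phase. Last, from B3LYP-D3(BJ)/def2-SVP to ωB97X-D/def2-TZVP//B3LYP-D3(BJ)/def2-SVP the barrier, counted from the separated molecules, rises by 7.3 kcal/mol; both barriers are in electronic energy in the gas phase.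

The path ends at the product, `C=C[C@@H:9]1[C@H:5]([N+](=O)[O-])[C@@H:8](C)[O:4][N:3]1C`, with C9 bound to C5 and O4 bound to C8. The step has a reaction energy of -19.1 kcal/mol between the minima at the two ends of the path, in electronic energy at ωB97M-V/def2-TZVP//B3LYP-D3(BJ)/def2-SVP in the gas phase. The path shows a reaction energy of -10.2 kcal/mol between the minima at the two ends of the path, in electronic energy at B3LYP-D3(BJ)/def2-SVP in the gas phase. The two sides show a reaction energy of -28.2 kcal/mol between the separate, relaxed molecules of the two sides, in electronic energy at ωB97M-V/def2-TZVP//B3LYP-D3(BJ)/def2-SVP in the gas phase. The blind forecast of -25.0 kcal/mol for the reaction energy in electronic energy between the separate, relaxed molecules of the two sides at ωB97M-V/def2-TZVP//B3LYP-D3(BJ)/def2-SVP in the gas phase came out 3.2 kcal/mol too high.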